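`c1coc(/[CH:6]=[CH:3]\[CH2:1][O:4][C:8]#[N:7])c1>>c1coc([C@@H:6]([N:7]=[C:8]=[O:4])[CH:3]=[CH2:1])c1`

`CC(C)O/[CH:6]=[CH:3]\[CH2:1][O:4][C:8]#[N:7]>>CC(C)O[C@@H:6]([CH:3]=[CH2:1])[N:7]=[C:8]=[O:4]`

Each of the two reactions drawn here, read from left to right, is a [3,3]-sigmatropic rearrangement of an allylic cyanate or thiocyanate to an isocyanate or isothiocyanate.

One swap separates the two: the group on C6 is a 2-furyl ring in the 2-furyl member and an isopropoxy group, bound through its oxygen, in the isopropoxy member. The rest is the same chain. C1 is a methylene carbon bonded to C3, C3 is double-bonded to C6, and C1 also holds O4, which carries the cyano group, with C8 triple-bonded to N7. Same bookkeeping for both reactions: N7-C6 forms and O4-C1 breaks. The drawn bonds shift too: C3-C6 drops to a single bond, C1-C3 rises to a double bond, C8-O4 rises to a double bond, and N7-C8 goes from triple to double. N7, C8, O4, C1, C3 and C6 form a ring of six atoms at the transition state. The changed group sits directly on a reacting atom: C6 is the carbon that picks up the new bond to N7. The atoms of the furan ring and of the isopropyl part lie outside that ring. Each product is an isocyanate: C6 now bears hydrogen, the changed group, a vinyl group made of C3 and C1, and N7, with N7 double-bonded to C8 and C8 double-bonded to O4.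

Each structure is the one optimised at B3LYP-D3(BJ)/def2-SVP, whatever the level of its energy; at 1.0 kcal/mol or less a gap counts as too close to call; either member's barrier starts from the reactant at its lowest located minimum; the kind of energy and the medium stay the same throughout: electronic energy, in the gas phase.

At B3LYP/def2-SVP the barrier is 15.6 kcal/mol for the 2-furyl member and 10.6 kcal/mol for the isopropoxy member, a gap of 5.0 kcal/mol with the isopropoxy member as the lower.

At B3LYP-D3(BJ)/def2-SVP the calculation gives 13.9 kcal/mol for the 2-furyl member and 9.3 kcal/mol for the isopropoxy member: the two lie 4.6 kcal/mol apart, and the isopropoxy member has the lower barrier.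

The barriers move by -1.7 kcal/mol for the 2-furyl member and by -1.3 kcal/mol for the isopropoxy member between B3LYP/def2-SVP and B3LYP-D3(BJ)/def2-SVP: the gap (the isopropoxy member's barrier less the 2-furyl member's) goes from -5.0 kcal/mol to -4.6 kcal/mol and so moves by 0.4 kcal/mol.

For the 206 pairs counted in this class, which 148 reactions make up, barriers move by 1.5 kcal/mol in the median, gaps by 0.5 kcal/mol, each taken without its sign; in eight of ten pairs the gap moves by 1.2 kcal/mol at most; among the 144 pairs with a called gap at B3LYP/def2-SVP the order is the same at B3LYP-D3(BJ)/def2-SVP for 132, the other way round for none and too close to call for 12; this pair is one of those counted.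

For a further pair of this class, what the gap is at B3LYP/def2-SVP serves as the estimate at B3LYP-D3(BJ)/def2-SVP, and eight of ten stay within 1.2 kcal/mol of that; a barrier by itself moves by 1.5 kcal/mol in the median, at least twice as far as a gap (0.5 kcal/mol); these numbers are on the change of level alone, not on how true either level is.

The gap of this pair moves by 0.4 kcal/mol, which lies within the 1.2 kcal/mol that covers eight cases of ten; the order of the two holds, with the isopropoxy member the lower at B3LYP/def2-SVP as at B3LYP-D3(BJ)/def2-SVP.

How often such an estimate holds was counted on some computed cases of the class; for further cases it may hold less often.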